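`Brc1ccc([C:3](=[O:8])[N-:4][N+:1]#[C:6]c2ccccc2)cc1`

How far apart are O8 and C6 at the top of the climb that turns this open chain into a ring?

We put the step on the board: `Brc1ccc([C:3](=[O:8])[N-:4][N+:1]#[C:6]c2ccccc2)cc1>>Brc1ccc(-[c:3]2[o:8][c:6](-c3ccccc3)[n:1][n:4]2)cc1`. The step drawn here, read from left to right, is a ring closure of an N-acyl nitrile imine to a 1,3,4-oxadiazole.

We read the left side along the chain. C3 carries O8 as a carbonyl oxygen and a bromophenyl group, and it is bonded to N4. N4 bears a formal negative charge and is bonded to N1, which bears a formal positive charge. N1 is triply bonded to C6, and C6 carries a phenyl group. On the right stands a five-membered ring.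

One bond forms, C6-O8, and none breaks. Among the bonds drawn differently on the two sides stand C3-O8, N4-C3 and C6-N1.

To follow them along the path we need a yardstick: bond orders are Wiberg bond orders in the IAO basis and charges are IAO charges, at B3LYP-D3(BJ)/def2-SVP. Do they move in one sweep or in separate stretches, and how much of the new bond exists at the saddle point?

Along the path the bonds change in one stage. The optimised structure has a C6-O8 distance of 2.30 Å at the transition state, and the ring ends with a C6-O8 distance of 1.36 Å at the product end of the path. That same saddle structure carries a C6-O8 bond order of 0.21 at the transition state, and C6-O8 has made 17% of its change in bond order. Around the ring we read a C3-O8 bond order of 1.59, an N4-C3 bond order of 1.21 and a C6-N1 bond order of 2.20. The transition state is early.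

What do the two ends of the new bond carry as they meet? For O8 we have -0.49 e on O8 at the reactant end of the path and -0.47 e on O8 at the transition state. For C6 we have 0.11 e on C6 at the reactant end of the path and 0.20 e on C6 at the transition state.

Now the height of the climb. What follows is electronic energy at ωB97M-V/def2-TZVP on geometries from B3LYP-D3(BJ)/def2-SVP in the gas phase wherever nothing else is named, with each barrier counted from the reactant at its lowest located minimum. For this ring closure the calculation has a barrier of 5.3 kcal/mol in electronic energy above the reactant at its lowest located minimum at ωB97M-V/def2-TZVP//B3LYP-D3(BJ)/def2-SVP in the gas phase.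

And where does the step end? On the far side of the saddle point we come to a reaction energy in electronic energy between the separate, relaxed molecules of the two sides at ωB97M-V/def2-TZVP//B3LYP-D3(BJ)/def2-SVP in the gas phase that comes to -39.9 kcal/mol.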